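A propyl group sits on the nitrogen of one reactant and a cyclopropyl group on the nitrogen of the other: `CCC[NH2+:3][BH3-:7].C1CC1[N:6]=[CH2:2]>>CCC[NH:3][BH2:7].C1CC1[NH:6][CH3:2]`. As drawn, from left to right, this step is a transfer of two hydrogens from an amine borane to an imine. In the amine borane, N3 carries the propyl group, two hydrogens, one of which is H3, and B7, and it has a formal positive charge. B7 carries three hydrogens, one of which is H7, and a formal negative charge. The two departing hydrogens thus stand on neighbouring atoms. In the imine, N6 bears the cyclopropyl group, with its three-membered ring of carbons, and is double-bonded to C2, a methylene end with two hydrogens. Neither atom of that double bond has a formal charge. Two bonds break and two form: H3-N3 breaks and H3-N6 forms, while B7-H7 breaks and H7-C2 forms. C2-N6 drops to a single bond. In the products, N3 bears one hydrogen and B7 two, with no formal charge on either; C2 is a methyl carbon, and N6 bears the former H3. The two barriers are taken from the separated molecules; one level serves throughout, B3LYP-D3(BJ)/def2-SVP in the gas phase, for geometries and harmonic frequencies too; in this class two molecules meet at the saddle point. To the electronic barrier is added the change in zero-point energy, the energy that a molecule's vibrations keep even at absolute zero. This step has an electronic barrier of 6.4 kcal/mol; with zero-point energy it stands at 4.9 kcal/mol: a correction of -1.5 kcal/mol. 113 of this class's steps give a median correction of -1.4 kcal/mol; their middle four fifths span -1.9 kcal/mol to -0.8 kcal/mol; the step told here lies inside that range. With only the electronic barrier of a further step in hand: take off 1.4 kcal/mol, keep 0.6 kcal/mol as margin; at least four of five counted steps lay inside. Here: 6.4 kcal/mol less 1.4 kcal/mol leaves 5.0 kcal/mol, against 4.9 kcal/mol computed: 0.1 kcal/mol apart, inside the margin. This step's electronic barrier is better taken from ωB97M-V/def2-TZVP, which on the same geometries gives 15.1 kcal/mol.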